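On the board we have an allyl vinyl sulfide that carries a pyridyl ring on the substituted vinyl carbon, and beside it a thioketone with a butenyl chain: `c1cc([C:4]([S:6][CH2:8][CH:5]=[CH2:1])=[CH2:7])ccn1>>c1cc([C:4](=[S:6])[CH2:7][CH2:1][CH:5]=[CH2:8])ccn1`. One bond forms, C7-C1, and one bond breaks, S6-C8. The reacting atoms close a ring of six atoms at the transition state, in the boat shape.

The Wiberg bond orders (IAO basis, at B3LYP-D3(BJ)/def2-SVP) of the bonds that change, each at the reactant end of the path, at the transition state and at the product end: C7-C1 0.00, 0.38, 0.97; S6-C8 0.96, 0.42, 0.00; C4-S6 1.02, 1.36, 1.80; C8-C5 1.05, 1.47, 1.97; C7-C4 1.87, 1.47, 1.03; C5-C1 1.95, 1.46, 1.03.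

S6-C8 ties the sulfur to the allyl methylene group, and C7-C1 joins the terminal methylene of the vinyl group to the terminal carbon of the allyl group. For these two bonds we read that of the bonds that form or break, S6-C8, which breaks, has come furthest at the transition state, 57% of its change in bond order, and C7-C1, which forms, least, 39%.

In e, and once more in the order reactant end of the path, transition state, product end, the labelled atoms bear these IAO charges, at B3LYP-D3(BJ)/def2-SVP: C7 -0.28, -0.25, -0.25; C4 -0.10, -0.09, -0.04; S6 0.10, -0.06, -0.06; C8 -0.31, -0.25, -0.29; C5 -0.12, -0.13, -0.12; C1 -0.28, -0.24, -0.23.

S6 is the sulfur of the drawing, bonded on one side to the vinyl carbon that bears the pyridyl ring and on the other side to the allyl methylene group. In the calculation, on the way to the transition state S6 has become more negative by 0.16 e: the largest such shift among the labelled atoms. Most of the shift in charge on the labelled atoms is done by the transition state. Reactant end of the path, transition state, product end: in that order, the sum of the Wiberg orders of the changing bonds that end at one atom: S6 (S6-C8 and C4-S6): 1.98, 1.78, 1.80, the transition state's neither the lowest nor the highest of the three by as much as 0.10.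

For the passage of the sulfide through the boat-shaped ring of six atoms to the thioketone, the calculation gives a barrier in electronic energy above the reactant at its lowest located minimum at ωB97M-V/def2-TZVP//B3LYP-D3(BJ)/def2-SVP in the gas phase that comes to 32.3 kcal/mol.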